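I start from what the forecaster saw: `C/[C:8](=[CH:2]\N)[C:9](C)(O)[NH2:3]>>C/[C:8]([CH:2](N)[NH2:3])=[C:9](/C)O`. The forecaster thought of an amino group moving from one end of a three-carbon frame to the other.

Now I read the drawing atom by atom. C9 carries a methyl group, a hydroxyl group and the amino nitrogen N3. C8 carries a methyl group and a double bond to C2. C2 carries a hydrogen and a second amino group. In the product N3 is bonded to C2, and the double bond links C8 and C9. C2 now has two amino groups. The hydroxyl group stays on C9, so that carbon ends up in an enol. I commit to the bookkeeping. N3-C2 forms and C9-N3 breaks. C8-C2 drops to a single bond. C9-C8 rises to a double bond. The reacting atoms C9, C8, C2 and N3 form a ring of four atoms at the transition state.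

Next I retrace the forecast. The forecaster pictured the nitrogen bridging C9 and C2 across that ring. It reasoned that such a shift would be awkward. It thought the hydroxyl group and the amino group on C2 would ease the cost. It expected to pay for the bridge in the barrier all the same. The forecaster expected both carbon-nitrogen bonds to stretch at the saddle point. It reasoned that the breaking side would keep more of its bonding. It expected C9-N3 to stay the shorter of the two there. The forecaster expected a symmetric bridge, so the transition state should be central.

That leaves me three questions. How high is the climb? How long are the two carbon-nitrogen bonds at the saddle point? Where does the saddle point lie along the path?

Energy comes first. What follows is electronic energy at B3LYP-D3(BJ)/def2-SVP in the gas phase wherever nothing else is named, with each barrier counted from the minimum at the reactant end of the path. The two ends of the path are separated by a reaction energy of 7.7 kcal/mol in electronic energy between the minima at the two ends of the path at B3LYP-D3(BJ)/def2-SVP in the gas phase. For the climb itself, the calculation gives a barrier in electronic energy above the minimum at the reactant end of the path at B3LYP-D3(BJ)/def2-SVP in the gas phase that comes to 65.0 kcal/mol. The blind forecast of 42.0 kcal/mol for the barrier in electronic energy above the minimum at the reactant end of the path at B3LYP-D3(BJ)/def2-SVP in the gas phase was 23.0 kcal/mol too low.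

I move on to the geometry, starting with the bond that breaks. The optimised reactant has a C9-N3 distance of 1.45 Å at the reactant end of the path. The saddle point has a C9-N3 distance of 2.34 Å at the transition state. The forecast of 2.05 Å for C9-N3 was 0.29 Å too short.

Now the bond that forms. The saddle point carries an N3-C2 distance of 2.32 Å. The forecast of 2.15 Å for N3-C2 was 0.17 Å too short. The path closes with an N3-C2 distance of 1.47 Å at the product end of the path.

Distances alone leave the electrons out, so I turn to bond orders and charges. The charges are IAO charges and the bond orders are of Wiberg's kind, in the IAO basis. Along the path I read N3 with a charge of -0.55 e at the reactant end of the path, then N3 with a charge of -0.78 e at the transition state. The carbon that receives the nitrogen has C2 with a charge of -0.04 e at the reactant end of the path, then C2 with a charge of 0.08 e at the transition state. The carbon that gives it up has C9 with a charge of 0.32 e at the reactant end of the path, then C9 with a charge of 0.32 e at the transition state.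

At the saddle point, the two bonds to N3 show an N3-C2 bond order of 0.35 and a C9-N3 bond order of 0.32. The carbon frame shows a C8-C2 bond order of 1.32 and a C9-C8 bond order of 1.35.

How many stages are there? Along the path the bonds change in one stage. How far has each bond come? N3-C2 has covered 34% of the way to its product bond order at the transition state. C9-N3 has covered 69% of the way to its product bond order. The two forming and breaking bonds have made 52% of their change in bond order on average. As to position, the blind forecast that the transition state would be central holds: the transition state is central.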